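The forecaster thought first of the charge separation in `c1ccccc1Cn1c(nnn1)C[N:9](CCC[CH2:6][Br:1])CC=C(c1ccccc1)c1ccccc1>>[Br-:1].c1ccc(cc1)Cn1nnnc1C[N+:9]1(CC=C(c2ccccc2)c2ccccc2)[CH2:6]CCC1`. The drawing shows a ring closure in which an amine expels bromide from its own chain. In the reactant, N9 carries three carbon groups: the four-carbon chain ending in C6 and Br1, a methylene link to a benzyl-substituted tetrazole ring, and an allylic chain ending in a diphenyl-bearing alkene carbon. The new bond C6-N9 forms and Br1-C6 breaks in the same step. The drawn product holds a five-membered ring with a formal positive charge on nitrogen, beside a bromide anion.

The forecaster reasoned that a neutral molecule giving a cation and a bromide anion would create charge separation. With no stabilisation of that charge in the gas phase, the transition state should be late. That charge separation should also raise the barrier, and the forecaster expected this despite the good leaving group and the unhindered primary carbon. The four-carbon tether was thought to favour ring closure and to cost little entropy. The tetrazolylmethyl group should withdraw electron density and make the lone pair on N9 less nucleophilic. The allylic group should do so slightly, and the forecaster thought both groups would raise the barrier a little. The departing bromide might lean on polarised hydrogens next to nitrogen, and the polar heterocycle might help stabilise the developing ion pair. The forecaster expected a barrier somewhat below that of an intermolecular analogue because of the favourable ring closure. The forecaster pictured a late, ion-pair-like transition state with a heavily stretched carbon-bromine bond and a short C6-N9 bond.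

The neural network potential OrbMol v2 produced both geometries and energies. Counting starts at the starting minimum, with gas-phase free energy (1 atm, 298 K, low modes treated after Grimme). The calculation yields a barrier of 24.4 kcal/mol. The blind guess of 22.0 kcal/mol for the barrier lay 2.4 kcal/mol too low. The ring closure carries a -6.7 kcal/mol reaction energy from start to end of the path, where the products lie together as an ion pair. Now the geometry. The reactant shows Br1-C6 at 1.95 Å in the path's first minimum. The optimised transition state has Br1-C6 measuring 2.50 Å in the transition structure. The guess of 2.60 Å for Br1-C6 turned out 0.10 Å too long. GFN2-xTB provided the bond orders, of Wiberg's kind. The same saddle point carries a Br1-C6 bond order of 0.55 at the transition state and a C6-N9 bond order of 0.33. The product has C6-N9 measuring 1.53 Å at the product end of the path, and the saddle point has C6-N9 of length 2.03 Å in the transition state. The forecast of 2.05 Å for C6-N9 proved 0.02 Å too long. The path was followed from one starting conformer. The potential approximates ωB97M-V with def2-TZVPD.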